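`C/[N+:1]([CH2-:7])=[CH:5]/C#N.COC[N:9]=[CH2:6]`

The bonds we have to make are C5-C6 and C7-N9, in the step that we draw on the board as `C/[N+:1]([CH2-:7])=[CH:5]/C#N.COC[N:9]=[CH2:6]>>COC[N:9]1[CH2:7][N:1](C)[C@H:5](C#N)[CH2:6]1`. As drawn, from left to right, this step is a 1,3-dipolar cycloaddition of an azomethine ylide to an imine. Partner A is `[CH2-:7]/[N+:1](C)=[CH:5]\C#N`, which bears N1, C5 and C7, and partner B is `[CH2:6]=[N:9]COC`, which bears C6 and N9. Each new bond joins one end of partner A to one end of partner B: C5 meets C6, and C7 meets N9. No bond has to break outright, and C6-N9 and N1-C5 each drop to a single bond. C7-N1 is drawn as a single bond on both sides, with a negative charge on C7 and a positive charge on N1 in partner A. Now the groups. In partner A the cyano group stands on C5 and a methyl group on N1, while C7 is a methylene end. In partner B, C6 is a methylene end and N9 carries the methoxymethyl group. The product is a five-membered ring that keeps all three of these groups.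

That leaves us with some open questions. How far have the two new bonds come at the transition state? Which partner gives up electrons? What does it cost to bend each partner into shape? And how high is the climb?

Let us go to the exo transition state. The optimised structure has 2.27 Å for C5-C6 and 2.23 Å for C7-N9 at the transition state. For comparison, we write down C5-C6 at 1.57 Å at the product end of the path and C7-N9 at 1.45 Å. To talk about progress we need our convention: the charges are IAO charges and the bond orders are of Wiberg's kind, in the IAO basis, at B3LYP-D3(BJ)/def2-SVP. The bond order of C5-C6 at the transition state, 0.34, and that of C7-N9, 0.31, are about the same. Put as progress, C5-C6 has made 34% of its change in bond order at the transition state, and C7-N9 has made 29% of its change in bond order. For the bonds already present we read a bond order of 1.59 for C6-N9 and a bond order of 1.42 for C7-N1. Where does this point lie between the two ends? The saddle point is early. Does anything stop along the way? The path has a single stage.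

Now the electrons, and which way they go. Partner A has given up 0.14 e of charge at the transition state, and partner B has taken up 0.14 e of charge at the transition state. What about the frontier orbitals of the two partners? The gap from the HOMO of partner B to the LUMO of partner A at B3LYP-D3(BJ)/def2-SVP, 5.5 eV, is larger than the gap from the HOMO of partner A to the LUMO of partner B at B3LYP-D3(BJ)/def2-SVP, 4.6 eV.

We turn to the energies: here the level is ωB97M-V/def2-TZVP//B3LYP-D3(BJ)/def2-SVP in the gas phase, energies are told in electronic energy and a barrier is measured from the separated molecules, save where something else is named. What does the bending cost each partner? The electronic distortion energy of partner B at B3LYP-D3(BJ)/def2-SVP in the gas phase, 7.0 kcal/mol, is smaller than that of partner A, 12.2 kcal/mol. Against that cost we set an electronic interaction energy of -20.8 kcal/mol between the two distorted partners at the transition state at B3LYP-D3(BJ)/def2-SVP in the gas phase. How high is the barrier, then? The calculation gives a 0.9 kcal/mol barrier above the separated molecules, in electronic energy at ωB97M-V/def2-TZVP//B3LYP-D3(BJ)/def2-SVP in the gas phase. Beside it we write a 7.2 kcal/mol barrier above the complex of the two partners, in electronic energy at ωB97M-V/def2-TZVP//B3LYP-D3(BJ)/def2-SVP in the gas phase. And where does the step end? It ends with a reaction energy of -55.6 kcal/mol between the separate, relaxed molecules of the two sides, in electronic energy at ωB97M-V/def2-TZVP//B3LYP-D3(BJ)/def2-SVP in the gas phase.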